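`CC(C)[C@@H:2]([CH:3]=[CH2:7])[S:4][C:1]#[N:5]`

An isopropyl group sits on C2, and the sulfur S4 sits on the same carbon. C2 also carries one hydrogen. Next to C2 stands C3, and C3 is joined by a double bond to the terminal methylene carbon C7. S4 carries the cyano group, with C1 bonded to S4 and triple-bonded to N5. This is the step as drawn: `CC(C)[C@@H:2]([CH:3]=[CH2:7])[S:4][C:1]#[N:5]>>CC(C)/[CH:2]=[CH:3]\[CH2:7][N:5]=[C:1]=[S:4]`.

As drawn, from left to right, this step is a [3,3]-sigmatropic rearrangement of an allylic cyanate or thiocyanate to an isocyanate or isothiocyanate.

I read the changes off the two sides. N5-C7 forms. S4-C2 breaks. C2-C3 rises to a double bond. C3-C7 drops to a single bond. C1-S4 rises to a double bond. N5-C1 is drawn triple on the left and double on the right. That settles the bookkeeping.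

Now I turn to what the forecaster reasoned from these structures. The forecaster reasoned that a cyclic array of six atoms would let both bond changes pass through one transition state. It expected no intermediate and a path in one stage. The forecaster judged the bond between sulfur and a secondary allylic carbon to be long and weak. The isopropyl group should stabilize positive charge at C2, and the thiocyanate fragment should act as a good anion-like leaving group. The forecaster concluded that S4-C2 would stretch well before N5-C7 had developed much. It also expected the transition state to come at roughly the midpoint of the geometric change, which would make it central. The forecaster argued that the isopropyl group would lower the cost of breaking the sulfur-carbon bond. It expected a barrier somewhat below the usual range for unsubstituted allyl systems.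

Now I follow the path. The level is B3LYP-D3(BJ)/def2-SVP in the gas phase, the energies are given in electronic energy and a barrier is counted from the minimum at the reactant end of the path, unless something else is named. Charges are IAO charges and bond orders are Wiberg bond orders in the IAO basis.

I keep my eyes on two pairs of atoms, N5 with C7 and S4 with C2. Once 2% of the stretch of the path in which the bonds change lies behind, the electronic energy at B3LYP-D3(BJ)/def2-SVP in the gas phase has come to 5.2 kcal/mol above the minimum at the reactant end of the path; N5-C7 measures 2.84 Å (bond order 0.02), S4-C2 measures 2.03 Å (0.81).

Where is the transition state? The transition state comes at 52% of the stretch of the path in which the bonds change. The blind forecast that the transition state would be central holds: early or late is judged here by the bond orders: on average the two forming and breaking bonds have come 49% of their way at the transition state (early under 40%, late over 60%), which makes it central; the place on the way, in per cent of the stretch, is a second measure.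

How high is that point? The computed climb comes out as a barrier of 25.6 kcal/mol in electronic energy above the minimum at the reactant end of the path at ωB97M-V/def2-TZVP//B3LYP-D3(BJ)/def2-SVP in the gas phase. Beside it stands a barrier of 16.8 kcal/mol in electronic energy above the minimum at the reactant end of the path at B3LYP-D3(BJ)/def2-SVP in the gas phase. The blind forecast of 25.0 kcal/mol for the barrier in electronic energy above the minimum at the reactant end of the path at B3LYP-D3(BJ)/def2-SVP in the gas phase came out 8.2 kcal/mol too high.

Which bond moves first, S4-C2 or N5-C7? S4-C2 is half changed at 37% of the stretch of the path in which the bonds change, and N5-C7 is half changed at 65% of that stretch. As for the sequence, the blind forecast that S4-C2 would change before N5-C7 along the path holds: along the path N5-C7 lags behind S4-C2. On the shape of the profile, the forecast that the path would run in one stage holds: the path runs in one stage.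

I go on past the saddle point and look again at N5-C7 and S4-C2. Once 74% of the stretch of the path in which the bonds change lies behind, the electronic energy at B3LYP-D3(BJ)/def2-SVP in the gas phase has come to 10.7 kcal/mol above the minimum at the reactant end of the path; N5-C7 measures 1.77 Å (bond order 0.67), S4-C2 measures 2.87 Å (0.09).

The path goes on beyond the point at 74% of that stretch: the energy there is still 23.3 kcal/mol above the minimum at the product end of the path. The calculation gives a reaction energy that comes to -12.6 kcal/mol in electronic energy between the minima at the two ends of the path at B3LYP-D3(BJ)/def2-SVP in the gas phase. With the geometries unchanged, a better level, ωB97M-V/def2-TZVP, gives this step a reaction energy of -4.5 kcal/mol.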